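What does swapping the trifluoromethoxy group for a methoxy group do to the loss of nitrogen from this chlorinated three-membered ring?

Start with the single change: the three fluorine atoms of the trifluoromethoxy group become three hydrogen atoms, and this gives the methoxy group. Here is the trifluoromethoxy member as a reaction, `FC(F)(F)OC[C@@:8]1([Cl:9])[N:3]=[N:1]1>>FC(F)(F)OC[C:8][Cl:9].[N:3]#[N:1]`, and here is the reactant of the methoxy member, `COC[C:8]1([Cl:9])[N:3]=[N:1]1`. Everything else in the two structures is the same. In each, the ring is made of C8, N3 and N1. C8 also carries Cl9 and a methylene group, and an oxygen joins that methylene to the changed group. The changed group therefore stands neither on a reacting atom nor next to one, with the methylene and the oxygen between it and C8.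

In both members, C8-N3 breaks and C8-N1 breaks, N3 and N1 leave as molecular nitrogen, and C8 stays behind with Cl9 and the side chain. Does a group out on the chain reach the barrier at all? If it does, in which direction? And what does it touch at the transition state?

For the energies, barriers are counted from the reactant at its lowest located minimum; unless something else is named they are given in electronic energy, in the gas phase, at ωB97M-V/def2-TZVP//B3LYP-D3(BJ)/def2-SVP. As computed, from the trifluoromethoxy member to the methoxy member the barrier in electronic energy above the reactant at its lowest located minimum at ωB97M-V/def2-TZVP//B3LYP-D3(BJ)/def2-SVP in the gas phase goes up by 2.2 kcal/mol, from 31.4 kcal/mol to 33.6 kcal/mol. Beside this stands a second comparison of the two barriers: the barrier in electronic energy above the reactant at its lowest located minimum at B3LYP-D3(BJ)/def2-SVP in the gas phase for the methoxy member, 33.3 kcal/mol, is higher than that for the trifluoromethoxy member, 31.8 kcal/mol.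

Now look at the two transition states, where bond orders are Wiberg bond orders in the IAO basis and charges are IAO charges, at B3LYP-D3(BJ)/def2-SVP. In the calculation, the transition state is central in both members, and the two members are about the same in the mean share of their change in bond order that the two breaking bonds have made, the charge on C8 and the synchronicity, all at the transition state.

That leaves the two ring nitrogens, the atoms that depart. Take N3 and then N1. On N3, the calculation finds that the charge on N3 at the transition state of the methoxy member, 0.01 e, is more positive than that at the transition state of the trifluoromethoxy member, -0.03 e. On N1, the computed transition states show that the charge on N1 at the transition state of the methoxy member, -0.07 e, is more negative than that at the transition state of the trifluoromethoxy member, 0.02 e.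

Where does each step end, once the molecular nitrogen has separated from the rest? For the two sides of the reaction, the calculation has the reaction energy in electronic energy between the separate, relaxed molecules of the two sides at ωB97M-V/def2-TZVP//B3LYP-D3(BJ)/def2-SVP in the gas phase for the trifluoromethoxy member, 5.5 kcal/mol, is lower than that for the methoxy member, 7.2 kcal/mol.

Does the charge on N3 go along with the barrier here?

In this pair the lower barrier in electronic energy above the reactant at its lowest located minimum at ωB97M-V/def2-TZVP//B3LYP-D3(BJ)/def2-SVP in the gas phase goes with the more negative charge on N3 at the transition state.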